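`CS/[CH:7]=[CH:5]/[CH:4]=[CH2:9].O=C1OC[CH:8]=[CH:3]1>>CS[C@@H:7]1[CH:5]=[CH:4][CH2:9][C@H:8]2COC(=O)[C@@H:3]12`

`C/[CH:7]=[CH:5]/[CH:4]=[CH2:9].O=C1OC[CH:8]=[CH:3]1>>C[C@@H:7]1[CH:5]=[CH:4][CH2:9][C@H:8]2COC(=O)[C@@H:3]12`

The pair shown is made of two reactions of a single class: from left to right as drawn, a Diels-Alder reaction each time.

One change separates the two: the methylthio member has a methylthio group on C7 where the methyl member has a methyl group. On the left-hand side of each reaction stand two molecules. One is an open chain of four carbons, C7, C5, C4 and C9, drawn with double bonds C7-C5 and C4-C9, with the varied group at the C7 end and a methylene end at C9. The other is a five-membered ring holding an oxygen and a carbonyl group, with a double bond C8-C3; C3 is bonded to the carbonyl carbon. On the right-hand side of each stands one molecule with two rings sharing C8-C3: that five-membered ring and a six-membered carbon ring made of C7, C5, C4, C9, C8 and C3. Two bonds form, C9-C8 and C7-C3. C5-C7, C9-C4 and C8-C3 each drop to a single bond, and C4-C5 rises to a double bond. The changed group sits on C7 on both sides, directly on an atom whose bonds change: on a double-bonded chain end on the left-hand side, on a ring carbon on the right-hand side.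

The same structures, optimised at B3LYP-D3(BJ)/def2-SVP, are used for both kinds of energy, and the harmonic frequencies come from that level; for both members the reaction energy is taken between the separate, relaxed molecules of the two sides, right-hand side less left-hand side; lower means further towards the negative; at 1.0 kcal/mol or less apart, two reaction energies are too close to call; only the kind of energy changes; level and medium stay B3LYP-D3(BJ)/def2-SVP and the gas phase; in the free energies the temperature is 298.15 K and each molecule is an ideal gas at 1 atm; two molecules end as one in both reactions: translation and rotation are given up for vibration, a loss of entropy that the free energy counts and the electronic energy does not.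

Taken in electronic energy, the reaction energy is -42.3 kcal/mol in the methylthio member's case and -41.2 kcal/mol in the methyl member's, so that the methylthio member lies 1.1 kcal/mol lower.

The methylthio member's reaction energy in free energy amounts to -21.9 kcal/mol, the methyl member's to -21.6 kcal/mol: too close to call, the difference being 0.3 kcal/mol.

Run the methyl member's reaction forwards and the methylthio member's backwards, on paper: the energy of that exchange is the methyl member's reaction energy less the methylthio member's.

On going from electronic energy to free energy the reaction energy of the methylthio member shifts by +20.4 kcal/mol, the one of the methyl member by +19.6 kcal/mol; the difference between the two changes by 0.8 kcal/mol, from +1.1 kcal/mol to +0.3 kcal/mol.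

In this class, where 3,577 pairs of 3,821 reactions are counted, one reaction energy shifts by 18.9 kcal/mol and a pair's difference by 0.4 kcal/mol (median sizes); in eight pairs out of ten the difference changes by 0.8 kcal/mol at most; a lower member can be named in electronic energy in 2,301 pairs: in free energy the same member is lower in 2,071, the other in none, and the call is too close in 230; that count includes this pair.

For a pair of the class that was not counted, estimate the difference in free energy by the one in electronic energy; eight times out of ten the two lie within 0.8 kcal/mol; the ranking is kept in 2,071 of 2,301 ranked pairs; one reaction energy alone shifts by 18.9 kcal/mol in the median, at least double the 0.4 kcal/mol of a difference; agreement between the two settings is counted; the accuracy of the harmonic treatment is a separate matter.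

This pair's own difference changes by 0.8 kcal/mol between the two settings, within the rule's 0.8 kcal/mol; the ranking that can be given in electronic energy, with the methylthio member lower, is too close to call in free energy.

How often such an estimate holds was counted on some computed cases of the class; for further cases it may hold less often.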